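The reactant `[H]/[N:7]=[CH:9]\[CH2:2][CH:3](O)[OH:6]` is a short chain. At one end stands an imine, N7 doubly bonded to C9. C9 is joined to the methylene carbon C2, and C2 to C3. C3 carries two hydroxyl groups; one of them is O6 with its hydrogen H6. Counting N7, C9, C2, C3, O6 and H6 gives six atoms, so a ring of six reacting atoms can be drawn.

Which bonds must change to reach `[O:6]=[CH:3]O` and `[CH2:2]=[CH:9][NH2:7]`? N7-H6 forms and O6-H6 breaks, which moves the hydrogen from oxygen to nitrogen. C3-C2 breaks, and the chain comes apart into two molecules. C3-O6 rises to a double bond, C2-C9 rises to a double bond, and C9-N7 drops to a single bond.

What would one expect from the structures alone? The forecaster reasoned that the imine nitrogen would take up the hydroxyl hydrogen readily. It reasoned that the second hydroxyl group on C3 should ease the loosening of the bond to C2. The forecaster held that cleaving a carbon-carbon single bond thermally would still be costly, and it guessed the barrier on that ground. Within the hydrogen transfer the forecaster expected the loosening at O6 to start the motion, with the bond to N7 expected to be complete only as the hydrogen settles. The forecaster thought that the saddle point should lie near the middle of the path, since it judged the release of energy to be offset by the carbon-carbon stretching required. It pictured a single passage over one saddle point, and it expected no resting place between transfer and fragmentation.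

Two conventions are needed for following the path. For the energies, energies are given in electronic energy at B3LYP-D3(BJ)/def2-SVP in the gas phase, unless something else is named, and a barrier is counted from the minimum at the reactant end of the path. For the bonds, by bond order is meant the Wiberg bond order in the IAO basis.

Where do the hydrogen and the two carbons stand on the way up? The calculation gives that at 25% of the stretch of the path in which the bonds change the electronic energy at B3LYP-D3(BJ)/def2-SVP in the gas phase is 16.4 kcal/mol above the minimum at the reactant end of the path, with N7-H6 at 1.68 Å (bond order 0.11), O6-H6 at 0.99 Å (0.74), C3-C2 at 1.82 Å (0.78).

Where does the top lie? According to the calculation, the transition state comes at 53% of the stretch of the path in which the bonds change. On its position: the blind forecast that the transition state would be central holds: judged by how far the bond changes have come, the transition state is central.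

How high is the top? The calculation gives a barrier of 28.9 kcal/mol in electronic energy above the minimum at the reactant end of the path at B3LYP-D3(BJ)/def2-SVP in the gas phase. On the same geometries the calculation gives a barrier of 36.3 kcal/mol in electronic energy above the minimum at the reactant end of the path at ωB97M-V/def2-TZVP//B3LYP-D3(BJ)/def2-SVP in the gas phase. On the height: the blind forecast of 32.0 kcal/mol for the barrier in electronic energy above the minimum at the reactant end of the path at B3LYP-D3(BJ)/def2-SVP in the gas phase came out 3.1 kcal/mol too high.

The next thing to look at is the hydrogen beyond the top, and the gap between C2 and C3 there. The calculation gives that at 76% of the stretch of the path in which the bonds change the electronic energy at B3LYP-D3(BJ)/def2-SVP in the gas phase is 13.4 kcal/mol above the minimum at the reactant end of the path, with N7-H6 at 1.05 Å (bond order 0.80), O6-H6 at 1.69 Å (0.09), C3-C2 at 2.25 Å (0.16).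

Does the hydrogen let go of one atom and then bind the other? In the calculation, O6-H6 reaches half of its change at 55% of the stretch of the path in which the bonds change, and N7-H6 reaches half of its change at 56% of that stretch. On the sequence: the blind forecast that O6-H6 would change before N7-H6 along the path stays open: the calculation does not settle it.

Is there any pause on the way? On the shape of the path: the forecast that the path would run in one stage holds: along the path the bonds change in one stage.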